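A: Here is the step, an acetylcoumarin meeting an iridium hydride complex: `C[C:6](c1cc2cc(-c3ccc(Cl)cc3)ccc2oc1=O)=[O:1].[IrH+:7]<-1<-2<-3<-4<-5([N:2](S(c6ccc(cc6)C)(=O)=O)CC[NH2:4]5)<-[c-]5([c]4(C)[c]3([c]1([c]52C)C)C)C>>C[C@H:6](c1cc2cc(-c3ccc(Cl)cc3)ccc2oc1=O)[OH:1].[Ir+:7]1<-2<-3<-4<-5([N:2](CC[NH:4]1)S(=O)(c1ccc(cc1)C)=O)<-[c]1([c-]2(C)[c]5([c]4([c]13C)C)C)C`.

B: Start at the acetyl methyl, which is bonded to C6. C6-O1 is the ketone carbonyl, and C6 also holds the lactone ring, on the carbon beside the lactone carbonyl. That ring is fused to a benzene ring, and a chlorophenyl group hangs from the benzene ring at the far end. The other molecule centres on Ir7. H7 is bonded to Ir7, and N4, also bonded to Ir7, holds H4.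

A: How do I read the marks around the metal?

B: An arrow marks a ligand atom that lends electrons to the metal, and arrows from neighbouring carbons stand together for one side-on hold. The charges drawn on the metal and on its ring cancel, and the complex is neutral.

A: What sits on the metal?

B: In the starting complex Ir7 carries pentamethylcyclopentadienyl and a tosylated ethylenediamine.

A: And what takes place?

B: The change drawn is a transfer of two hydrogens, one from iridium and one from nitrogen, to a carbonyl group. In the drawing C6-H7 and O1-H4 form while Ir7-H7 and N4-H4 break.

A: The source of both geometries and energies is OrbMol v2, which is a neural network potential.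

B: At the start and at the end the two drawn molecules form one complex.

A: The forecaster had the drawing, the kind of step, the method and a note on the starting form, and no number. It took the hydride to sit on an electron-rich iridium, fed by the ring, with N2 ready to donate its lone pair to the metal as H7 left. It judged H4 on N4 acidic and set to hydrogen-bond to O1 from the start. It read C6 as an unusually electrophilic centre, tied to an unsaturated lactone that withdrew charge, and so the developing alkoxide at O1 would be well stabilised and caught by H4. From that it expected an exergonic step with an early to moderately early saddle point, the hydride leading and the proton lagging in one concerted, asynchronous outer-sphere motion. Against this it set the hold of the starting complex, partly lost on reorganising, the twist of the acetyl group out of conjugation and the crowding at the ring on the metal, and it settled on a modest barrier. At the saddle point it pictured Ir7-H7 only slightly beyond its starting length and C6-H7 still long.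

B: Now the calculation. OrbMol v2 imitates ωB97M-V/def2-TZVPD; a small network trained at that level on similar steps corrected its electronic energies.

A: Anything left out?

B: Electronic energies contain no zero-point energy, and a hydrogen moves in this step.

A: Energies are gas-phase electronic energy, measured from the starting minimum.

B: The path takes a climb of 19.3 kcal/mol to the saddle point.

A: One conformer and arrangement of the partners was followed, and a lower one is not ruled out.

B: On the barrier the forecaster gave 8.0 kcal/mol, which is 11.3 kcal/mol too low. End minus start is 0.6 kcal/mol, too little to call one the lower.

A: What happens to the bonds that break?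

B: Ir7-H7 is 1.60 Å before the step and 1.92 Å at the transition state. The guess for Ir7-H7 at the transition state, 1.70 Å, turned out 0.22 Å too short. N4-H4 is 1.02 Å before the step and 1.13 Å in the transition state.

A: And those that form?

B: C6-H7 moves from 1.24 Å at the saddle point to 1.09 Å after the step. For C6-H7 in the transition state the guess stood at 1.60 Å, 0.36 Å too long. After the step O1-H4 reads 0.98 Å. No length is given for O1-H4 at the saddle point, where the method is less certain.

A: What do the carbonyl and the metal's nitrogens do?

B: At the transition state O1-C6 measures 1.32 Å; it is 1.22 Å before the step and 1.41 Å after the step. Ir7-N4 goes from 2.15 Å through 2.10 Å in the transition structure to 1.99 Å. Ir7-N2 goes from 2.14 Å through 2.09 Å at the saddle point to 2.03 Å.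

A: What are the angles along the moving hydrogens?

B: At the saddle point the angle Ir7-H7-C6 comes to 155°. At the saddle point the angle N4-H4-O1 comes to 165°.

A: Where does that leave the hydrogens at the top of the climb?

B: The hydride still bridges metal and carbon at the transition state, nearer to carbon, while the proton is on the move.

A: Only this step of the cycle was computed.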